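`C[S:4]Cc1ccccc1F.C#C[CH2:9][Br:5]`

How does the sulfur of this sulfide come to sit on C9 in `C[S:4]Cc1ccccc1F.C#C[CH2:9][Br:5]>>C#C[CH2:9][S@@+:4](C)Cc1ccccc1F.[Br-:5]`, and how high is the climb?

Good question, so let us start with what the drawing shows. S4 carries a methyl group and a methylene group that links it to a benzene ring, with a fluorine on the ring carbon next to that link. C9 is a methylene group too, bonded to the alkyne and to Br5. On the left of the arrow S4 is neutral and has two carbon neighbours. On the right it has three carbon neighbours and a positive formal charge, and Br5 stands alone as bromide. So S4-C9 forms and C9-Br5 breaks.

As drawn, from left to right, this step is a bimolecular alkylation of a sulfide by an alkyl halide to a sulfonium salt.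

Before any numbers, consider what one could reason from the structures alone. The forecaster reasoned that sulfur would attack C9 opposite Br5. The forecaster expected a path in one stage through a single transition state, with no intermediate. The forecaster thought that a large and soft sulfur would engage C9 at a long distance. It reasoned that the alkyne on C9 would help the incoming sulfur. The forecaster expected S4-C9 to change earlier than C9-Br5. The forecaster judged that C9-Br5 would be appreciably stretched at the top, and it concluded that the transition state would be central. The forecaster guessed a barrier height as well, with the polar medium in mind.

Now for the calculation. Energies are given in electronic energy at B3LYP-D3(BJ)/ma-def2-SVP (with p functions on hydrogen) in a conductor-like polarizable continuum model of acetonitrile, unless something else is named, and a barrier is counted from the complex of the two partners; the geometries were optimised in that medium too. For the bonds, bond orders are Wiberg bond orders in the IAO basis.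

Let us walk along the path, one stop at a time. Watch S4-C9 and C9-Br5 at this stop: at 25% of the stretch of the path in which the bonds change the electronic energy at B3LYP-D3(BJ)/ma-def2-SVP (with p functions on hydrogen) in a conductor-like polarizable continuum model of acetonitrile is 10.0 kcal/mol above the complex of the two partners, with S4-C9 at 2.78 Å (bond order 0.14), C9-Br5 at 2.32 Å (0.68).

How many stages does the path have? The blind forecast that the path would run in one stage holds: the path runs in one stage.

Where does the transition state lie? The transition state comes at 49% of the stretch of the path in which the bonds change. The blind forecast that the transition state would be central holds: the two forming and breaking bonds have made 47% of their change in bond order at the transition state, on average: by that measure (under 40% early, over 60% late) it is central; where it lies on the way, in per cent of the stretch, is another measure.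

And do the two bonds change together or one after the other? S4-C9 is half changed at 59% of the stretch of the path in which the bonds change, and C9-Br5 is half changed at 43% of that stretch. The blind forecast that S4-C9 would change before C9-Br5 along the path has the numbers leaning against it: they put C9-Br5 ahead, though not by enough on every measure for a firm call.

Now look once more at S4-C9 and C9-Br5: at 100% of the stretch of the path in which the bonds change the electronic energy at B3LYP-D3(BJ)/ma-def2-SVP (with p functions on hydrogen) in a conductor-like polarizable continuum model of acetonitrile is 0.5 kcal/mol below the complex of the two partners, with S4-C9 at 1.95 Å (bond order 0.87), C9-Br5 at 3.05 Å (0.04). The point at 100% of that stretch is not the path's end: its energy stands 6.3 kcal/mol above the minimum at the product end of the path. The calculation gives a reaction energy of -6.8 kcal/mol in electronic energy between the minima at the two ends of the path at B3LYP-D3(BJ)/ma-def2-SVP (with p functions on hydrogen) in a conductor-like polarizable continuum model of acetonitrile.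

How high is the barrier, then? One computed figure is a 21.9 kcal/mol barrier in electronic energy above the complex of the two partners at ωB97M-V/def2-TZVP//B3LYP-D3(BJ)/ma-def2-SVP (with p functions on hydrogen) in a conductor-like polarizable continuum model of acetonitrile. The path itself carries a 13.3 kcal/mol barrier in electronic energy above the complex of the two partners at B3LYP-D3(BJ)/ma-def2-SVP (with p functions on hydrogen) in a conductor-like polarizable continuum model of acetonitrile. The blind forecast of 21.0 kcal/mol for the barrier in electronic energy above the complex of the two partners at B3LYP-D3(BJ)/ma-def2-SVP (with p functions on hydrogen) in a conductor-like polarizable continuum model of acetonitrile was 7.7 kcal/mol too high.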